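`O=c1o[cH:7][cH:5][cH:4][c:3]1C(F)(F)F.CS[C:8]#[C:2]C`

The trifluoromethyl group on C3 and the methylthio group on C8 stand directly on reacting atoms in the reaction `O=c1o[cH:7][cH:5][cH:4][c:3]1C(F)(F)F.CS[C:8]#[C:2]C>>CS[C:8]1=[C:2](C)[C@@H:7]2OC(=O)[C@@:3]1(C(F)(F)F)[CH:4]=[CH:5]2`. As drawn, from left to right, this step is a Diels-Alder reaction of a 2-pyrone with an alkyne. The pyrone `O=c1o[cH:7][cH:5][cH:4][c:3]1C(F)(F)F` is a six-membered ring with one ring oxygen. Its lactone carbonyl carbon lies between the ring oxygen and C3, so C3 has the carbonyl carbon as a neighbour, bears the trifluoromethyl group and carries no hydrogen. At the other end of the ring's diene unit, C7 is bonded to the ring oxygen and carries one hydrogen. C4 and C5 link C3 to C7, each with one hydrogen. The alkyne `CS[C:8]#[C:2]C` has two different ends: C8 carries the sulfur of the methylthio group and C2 carries a methyl group. As drawn, C8 pairs with C3 and C2 pairs with C7, so the sulfur-bearing carbon meets the carbon with the trifluoromethyl group, and the methyl-bearing carbon meets the carbon attached to the ring oxygen. The bond C3-C8 forms and the bond C7-C2 forms. C8-C2 passes from a triple to a double bond. In the former pyrone ring, C3-C4 drops to a single bond, C5-C7 drops to a single bond, and C4-C5 rises to a double bond. The product `CS[C:8]1=[C:2](C)[C@H:7]2[CH:5]=[CH:4][C@:3]1(C(F)(F)F)C(=O)O2` is a bicyclic lactone: a new six-membered carbocycle of C3, C8, C2, C7, C5 and C4 is bridged across C3 and C7 by the intact ester unit. C3 now bears four carbon neighbours, and C7 bears the oxygen, one hydrogen and two carbons. Electronic energies in the gas phase, barriers from the separated molecules; both levels on geometries from B3LYP-D3(BJ)/def2-SVP. At B3LYP-D3(BJ)/def2-SVP this step's barrier is 16.3 kcal/mol, at ωB97M-V/def2-TZVP 23.9 kcal/mol: a move by +7.6 kcal/mol. For that change the class's median is +4.7 kcal/mol over 163 steps computed alike; eight of ten lie between +4.0 kcal/mol and +7.1 kcal/mol; this step lies over the upper end of that span. A next step of this class computed alike: its barrier at B3LYP-D3(BJ)/def2-SVP plus the class's median, give or take 2.4 kcal/mol, is what to expect at ωB97M-V/def2-TZVP: it held in eight of ten or more of these steps. This step's own sum, 21.0 kcal/mol, misses its barrier at ωB97M-V/def2-TZVP by 2.9 kcal/mol: more than the allowance; without the median added the miss is 7.6 kcal/mol; this step is itself among the 163 steps counted.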